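A: The step is `N#[C:1][C@H:9](O)/[CH:2]=[N:5]/N>>N#[C:1][N:5](N)/[CH:2]=[CH:9]/O`. Two bonds decide it: N5-C1 forms and C9-C1 breaks. The cyano group leaves C9 and ends up on N5. Meanwhile C9-C2 rises to a double bond and C2-N5 drops to a single bond.

B: What stays where it was?

A: The hydroxyl group stays on C9 and the amino group stays on N5. The triple bond of the cyano group is drawn on both sides as well.

B: And the path between the two ends?

A: At the saddle point, the reacting atoms C1, C9, C2 and N5 form a ring of four atoms. That saddle point and the minima on both sides were optimised at B3LYP-D3(BJ)/def2-SVP in the gas phase. The two other levels, B3LYP/def2-SVP and ωB97M-V/def2-TZVP, are single points on those optimised structures.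

B: So two things are open for this one saddle point. How far does the barrier shift from level to level, and how high is it at each? Begin with the shifts. What does the dispersion term do?

A: Unless something else is named, an energy here is an electronic energy at B3LYP-D3(BJ)/def2-SVP in the gas phase, and a barrier is counted from the minimum at the reactant end of the path. In the calculation, at B3LYP-D3(BJ)/def2-SVP, in electronic energy, the D3(BJ) dispersion term moves the barrier, counted from the minimum at the reactant end of the path, by 0.3 kcal/mol, which counts as about the same.

B: And the other level, with its different basis set?

A: On those optimised structures, the calculation says that set against B3LYP-D3(BJ)/def2-SVP, ωB97M-V/def2-TZVP//B3LYP-D3(BJ)/def2-SVP raises the barrier, counted from the minimum at the reactant end of the path, by 4.4 kcal/mol, both in electronic energy in the gas phase.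

B: Now the barriers themselves, for the cyano group crossing from C9 to N5.

A: As computed, the barrier in electronic energy above the minimum at the reactant end of the path in the gas phase, always with the saddle point and the minima on both sides as optimised at B3LYP-D3(BJ)/def2-SVP, comes to 65.8 kcal/mol at B3LYP-D3(BJ)/def2-SVP, 66.1 kcal/mol at B3LYP/def2-SVP and 70.2 kcal/mol at ωB97M-V/def2-TZVP.

B: What lies between the two ends of the path, with the cyano group on N5 and the new double bond in place?

A: At the level of the geometry, the two minima give a reaction energy of 10.8 kcal/mol in electronic energy between the minima at the two ends of the path at B3LYP-D3(BJ)/def2-SVP in the gas phase. Next comes a reaction energy of 11.2 kcal/mol in electronic energy between the minima at the two ends of the path at B3LYP/def2-SVP//B3LYP-D3(BJ)/def2-SVP in the gas phase. The third entry is a reaction energy of 13.5 kcal/mol in electronic energy between the minima at the two ends of the path at ωB97M-V/def2-TZVP//B3LYP-D3(BJ)/def2-SVP in the gas phase.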